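The forecaster had the structures in front of it, together with the bonds that change, the level and the medium. It had no number from the calculation: no energy, no length, no bond order. The step is drawn as `C[B:9](C)[C:2](C)(C)[C:4](C#N)=[O:1]>>C[B:9](C)[O:1][C:4](C#N)=[C:2](C)C`.

The step drawn here, read from left to right, is a 1,3-shift of boron from carbon to oxygen in an alpha-boryl ketone.

B9 carries two methyl groups and sits on C2. C2 carries two further methyl groups and is joined to C4, the carbonyl carbon, which bears the cyano group and O1. B9-O1 forms and B9-C2 breaks, while C2-C4 rises to a double bond and C4-O1 drops to a single bond.

How hard should this shift be? The forecaster reasoned that a boron with no heteroatom donors should be strongly Lewis acidic, and that it should coordinate O1 while still bound to C2. That coordination was thought to lower the barrier. The methyl groups on C2 should stabilise the developing alkene and should help to loosen B9-C2. The forecaster judged that the cyano group on C4 would make O1 a somewhat weaker donor toward boron and so raise the barrier slightly. The forecaster concluded that these opposing effects would partly offset each other.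

Where on the path should the saddle point fall? The forecaster expected a strongly exothermic step. The forecaster reasoned that boron could start bonding to oxygen before the carbon bond was much disturbed, so the transition state should come early. B9-C2 should be only moderately stretched at that point, and B9-O1 should be still fairly long.

How high is the climb, then? Here the level is PBE0-D3(BJ)/def2-TZVP//B3LYP-D3(BJ)/def2-SVP in the gas phase, energies are told in electronic energy and a barrier is measured from the minimum at the reactant end of the path, save where something else is named. What do surrounding media do to it? At B3LYP-D3(BJ)/def2-SVP, in electronic energy, the SMD (solvation model based on density) continuum model of acetonitrile in place of the gas phase raises the barrier, counted from the reactant at its lowest located minimum, by 1.5 kcal/mol. At B3LYP-D3(BJ)/def2-SVP, in electronic energy, the SMD (solvation model based on density) continuum model of toluene in place of the gas phase moves the barrier, counted from the reactant at its lowest located minimum, by 0.7 kcal/mol: the two values count as about the same. And how does the height vary with the method? Keeping the structures of the saddle point and of the minima on both sides as B3LYP-D3(BJ)/def2-SVP gave them, the barrier in electronic energy above the minimum at the reactant end of the path in the gas phase is 12.5 kcal/mol at B3LYP-D3(BJ)/def2-SVP, 15.6 kcal/mol at ωB97X-D/6-311+G(d,p), 13.2 kcal/mol at ωB97X-D/def2-SVP, 14.3 kcal/mol at ωB97X-D/def2-TZVP and 10.7 kcal/mol at PBE0-D3(BJ)/def2-TZVP. The blind forecast of 14.0 kcal/mol for the barrier in electronic energy above the minimum at the reactant end of the path at PBE0-D3(BJ)/def2-TZVP//B3LYP-D3(BJ)/def2-SVP in the gas phase turned out 3.3 kcal/mol too high.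

What happens to the bond that breaks? Along the path the calculation has B9-C2 at 1.61 Å at the reactant end of the path and then B9-C2 at 1.86 Å at the transition state. The forecast of 1.90 Å for B9-C2 turned out 0.04 Å too long, which counts as a hit.

And the bond that forms? On the oxygen side the path ends with B9-O1 at 1.38 Å at the product end of the path. The calculation also has B9-O1 at 1.62 Å at the transition state. The forecast of 2.00 Å for B9-O1 turned out 0.38 Å too long.

What motion carries the molecule across the saddle? The saddle point has a single imaginary frequency of 282i cm-1. Of the stretching of the two forming and breaking bonds in the imaginary mode, B9-C2 makes up 68%. Of the stretching of the two forming and breaking bonds in the imaginary mode, B9-O1 makes up 32%.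

How does the charge sit on the reacting atoms? Bond orders are Wiberg bond orders in the IAO basis and charges are IAO charges, at B3LYP-D3(BJ)/def2-SVP. Boron carries 0.36 e on B9 at the reactant end of the path and then 0.30 e on B9 at the transition state. The carbon that lets it go has -0.12 e on C2 at the reactant end of the path and then -0.08 e on C2 at the transition state. The oxygen that receives it has -0.35 e on O1 at the reactant end of the path and then -0.32 e on O1 at the transition state.

How far has each bond come at the saddle point? The pair that forms and breaks shows a B9-O1 bond order of 0.66 and a B9-C2 bond order of 0.56. The carbon-carbon and carbon-oxygen bonds of the chain show a C2-C4 bond order of 1.20 and a C4-O1 bond order of 1.39. B9-O1 has made 56% of its change in bond order. B9-C2 has made 39% of its change in bond order. The two forming and breaking bonds have made 48% of their change in bond order on average. At the transition state, B9-O1 is further along than B9-C2. Along the path the bonds change in one stage. The blind forecast that the transition state would be early does not hold: the transition state is central.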